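The first molecule as drawn carries an isopropenyl group on a positively charged nitrogen, which also holds a methylene group by a double bond and a negatively charged nitrogen with one hydrogen; the second molecule is dihydrogen.

`C=[C:8](C)[N+:5]([NH-:2])=[CH2:3].[H][H]>>C=[CH:8]C.[NH2:2][N:5]=[CH2:3]`

The products are propene and the hydrazone of formaldehyde. N2-Ha and C8-Hb form, while Hb-Ha and C8-N5 break. In the calculation each end of the path is one complex in which the molecules lie side by side.

In the order reactant end of the path, transition state, product end, the bonds that change have these Wiberg orders (IAO basis, at B3LYP-D3(BJ)/def2-SVP): N2-Ha 0.02, 0.49, 0.91; C8-Hb 0.00, 0.37, 0.94; Hb-Ha 0.98, 0.37, 0.00; C8-N5 0.94, 0.81, 0.00; C3-N5 1.46, 1.65, 1.87.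

Hb-Ha is the single bond of dihydrogen, and C8-N5 ties the substituted alkene carbon of the isopropenyl group to the cationic nitrogen; among the bonds that form or break the one furthest along at the transition state is Hb-Ha, which breaks, at 63% of its change in bond order; the one least far along is C8-N5, which breaks, at 14%.

In e, and once more in the order reactant end of the path, transition state, product end, the named atoms bear these IAO charges, at B3LYP-D3(BJ)/def2-SVP: N2 -0.51, -0.42, -0.38; Ha 0.02, 0.17, 0.27; Hb -0.04, -0.17, 0.13; C8 0.13, 0.10, -0.10; N5 0.18, 0.15, -0.14; C3 -0.34, -0.22, -0.20.

Hb is the hydrogen atom that ends on the alkene carbon C8 of propene, and of the three places it is at the transition state that Hb is most negative: by 0.13 e against the reactant end of the path, by 0.30 e against the product end. Ha is the other atom of dihydrogen, bound in the product to the terminal nitrogen N2 of the hydrazone; the largest shift toward positive charge among the named atoms on the way to the transition state is Ha's: 0.15 e. Between dihydrogen and the nitrogen ylide as whole molecules, neither partner's net charge reaches 0.05 e at the transition state.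

Reactant end of the path, transition state, product end: in that order, the sum of the Wiberg orders of the changing bonds that end at one atom: Hb (C8-Hb and Hb-Ha): 0.98, 0.74, 0.94, the transition state's the lowest of the three; Ha (N2-Ha and Hb-Ha): 1.00, 0.86, 0.91, the transition state's neither the lowest nor the highest of the three by as much as 0.10.

Of every 100 named atoms, in the steps computed for this set as this one was, that have two or more changing bonds and are more negative at the transition state than at either end of the path, the sum of these bonds' orders is lowest at the transition state, by 0.10 or more against both ends, in 95, neither lowest nor highest by that much in 5, and highest in 0; Hb is one of the 95 with the lowest sum at the transition state.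

For the cleavage of dihydrogen across N2 and C8 the computation yields a barrier in electronic energy above the separated molecules at ωB97M-V/def2-TZVP//B3LYP-D3(BJ)/def2-SVP in the gas phase that comes to 44.8 kcal/mol.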